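We look first at the groups on the reacting atoms. On the left of the board stands the nitrone `CC[N+:5](=[CH2:1])[O-:3]`. Its nitrogen N5 carries an ethyl group and a formal positive charge, O3 beside it carries a formal negative charge, and the carbon end C1 is a bare methylene. Its partner is the alkyne `COC(=O)C[C:7]#[CH:6]`. C6, at the end of the triple bond, carries a hydrogen, and C7 carries a methylene that leads on to the methyl ester group.

The two ends of the nitrone, C1 and O3, can meet the two alkyne carbons in two ways. One we call the substituted carbon at carbon path: `CC[N+:5](=[CH2:1])[O-:3].COC(=O)C[C:7]#[CH:6]>>CC[N:5]1[CH2:1][C:7](CC(=O)OC)=[CH:6][O:3]1`. Here C1-C7 forms and O3-C6 forms, and the carbon with the side chain ends up bound to C1. The other we call the substituted carbon at oxygen path: `CC[N+:5](=[CH2:1])[O-:3].COC(=O)C[C:7]#[CH:6]>>CC[N:5]1[CH2:1][CH:6]=[C:7](CC(=O)OC)[O:3]1`. Here C1-C6 forms and O3-C7 forms, and the carbon with the side chain ends up bound to O3. Both products are rings of five atoms: N5, C1, the two former alkyne carbons and O3. In both, C1-N5 drops to a single bond and C6-C7 drops from a triple to a double bond.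

Now a forecast made from the structures alone. The forecaster reasoned that the methylene would insulate the ester from the triple bond, so that the alkyne would behave as an alkyl-substituted terminal alkyne. It reasoned that the filled orbital of the nitrone would meet the empty orbital of the alkyne. The forecaster expected the larger orbital coefficients on C1 and on C6 (mistakenly for C1, since the nitrone's filled orbital has its larger coefficient on the oxygen, O3), and on that premise it reasoned that matching them would pair C1 with C6. The forecaster argued that C7 would also go for the small oxygen over the nitrone carbon with its two hydrogens. The forecaster expected that the substituted carbon at oxygen path would have the lower barrier. The forecaster judged that a saturated chain would make neither effect decisive, and it guessed a figure for the gap.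

Now the energies: barriers are counted from the separated molecules; unless something else is named they are given in electronic energy, in the gas phase, at ωB97M-V/def2-TZVP//B3LYP-D3(BJ)/def2-SVP. On the direction of the gap, in the calculation, the blind forecast that the substituted carbon at oxygen path would have the lower barrier holds: the barrier in electronic energy above the separated molecules at ωB97M-V/def2-TZVP//B3LYP-D3(BJ)/def2-SVP in the gas phase on the substituted carbon at carbon path, 11.4 kcal/mol, is higher than that on the substituted carbon at oxygen path, 8.6 kcal/mol. The blind forecast of 2.0 kcal/mol for the gap by which the substituted carbon at oxygen path would lie below the other, both barriers taken in electronic energy above the separated molecules at ωB97M-V/def2-TZVP//B3LYP-D3(BJ)/def2-SVP in the gas phase, came out 0.8 kcal/mol too small, which counts as a hit.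

Setting the two paths against each other, the substituted carbon at oxygen path is favoured over the substituted carbon at carbon path, of the paths computed. In the calculation, the barrier in electronic energy above the separated molecules at ωB97M-V/def2-TZVP//B3LYP-D3(BJ)/def2-SVP in the gas phase of the substituted carbon at oxygen path lies 2.8 kcal/mol below that of the substituted carbon at carbon path.

What do the two saddle points look like? At each of them the reacting atoms form a ring of five atoms. The bond orders are of Wiberg's kind, in the IAO basis, at B3LYP-D3(BJ)/def2-SVP. Take the new bonds at C7 and C6: C1-C7 has made 34% of its change in bond order at the transition state of the substituted carbon at carbon path, and O3-C6 has made 30% of its change in bond order. C1-C7 and O3-C6 are about equally far along at the transition state of the substituted carbon at carbon path, and the same structure shows a synchronicity of 0.94 at the transition state of the substituted carbon at carbon path.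

We turn to the other path, with C6 on C1 and C7 on O3: C1-C6 has made 36% of its change in bond order at the transition state of the substituted carbon at oxygen path, and O3-C7 has made 27% of its change in bond order. This saddle point has a synchronicity of 0.86 at the transition state of the substituted carbon at oxygen path.

Now we lay the two side by side. How far have the forming bonds come? The mean share of their change in bond order that the two forming bonds have made at the transition state of the substituted carbon at carbon path, 32%, and that at the transition state of the substituted carbon at oxygen path, 32%, are about the same. And what of the balance between the two bonds? The synchronicity at the transition state of the substituted carbon at oxygen path, 0.86, is smaller than that at the transition state of the substituted carbon at carbon path, 0.94. Where on the path do these structures stand? The transition state is early in both paths.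

We still have the two products to write up. For them the calculation adds that the reaction energy in electronic energy between the separate, relaxed molecules of the two sides at ωB97M-V/def2-TZVP//B3LYP-D3(BJ)/def2-SVP in the gas phase on the substituted carbon at oxygen path, -54.2 kcal/mol, is lower than that on the substituted carbon at carbon path, -52.0 kcal/mol. On the barriers we have one more line for the board: the barrier in electronic energy above the separated molecules at B3LYP-D3(BJ)/def2-SVP in the gas phase on the substituted carbon at oxygen path, 3.0 kcal/mol, is lower than that on the substituted carbon at carbon path, 5.9 kcal/mol.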